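Both reactions start from the same four-membered ring of one oxygen and three carbons, with a ring double bond and two methyl groups on one ring carbon: the fluoro member is `CC1(C)OC=C1F`, the acetoxy member `CC(=O)OC1=COC1(C)C`. With labels, the fluoro reaction is drawn as `C[C:9]1(C)[O:7][CH:2]=[C:1]1F>>C[C:9](C)=[C:1](F)[CH:2]=[O:7]` and the acetoxy reaction as `CC(=O)O[C:1]1=[CH:2][O:7][C:9]1(C)C>>CC(=O)O[C:1]([CH:2]=[O:7])=[C:9](C)C`. In both, O7-C9 breaks and the ring opens. C2-C1 drops to a single bond, O7-C2 rises to a double bond, and C1-C9 rises to a double bond. The two methyl groups stay on C9 throughout. One thing differs: the group on C1, fluoro in one member and acetoxy in the other. That group stands on neither atom of the breaking bond; C1 is next to C9, the carbon that loses O7.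

How high is the barrier in each member? How far has O7-C9 come at the transition state, what charge does C9 carry there, and where does each step end? What follows is electronic energy at ωB97M-V/def2-TZVP on geometries from B3LYP-D3(BJ)/def2-SVP in the gas phase wherever nothing else is named, with each barrier counted from the reactant at its lowest located minimum. For the barrier, going from the fluoro member to the acetoxy member lowers the barrier in electronic energy above the reactant at its lowest located minimum at ωB97M-V/def2-TZVP//B3LYP-D3(BJ)/def2-SVP in the gas phase by 2.5 kcal/mol, from 29.6 kcal/mol to 27.1 kcal/mol.

Now to each transition state. The bond orders are of Wiberg's kind, in the IAO basis and the charges are IAO charges, at B3LYP-D3(BJ)/def2-SVP. For the breaking bond O7-C9 and its oxygen, the two members are about the same in the share of its change in bond order that O7-C9 has made and the charge on O7, all at the transition state. What of the carbon end of that bond, the atom next to the varied group? In the calculation, the charge on C9 at the transition state of the acetoxy member, 0.26 e, is more positive than that at the transition state of the fluoro member, 0.23 e. Where along the path do the two saddle points stand? The transition state is central in both members.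

Each step ends in an open chain, `C[C:9](C)=[C:1](F)[CH:2]=[O:7]` from the fluoro member and `CC(=O)O[C:1]([CH:2]=[O:7])=[C:9](C)C` from the acetoxy member, with a carbon-oxygen double bond at C2 and a carbon-carbon double bond between C1 and C9. For this end of the path, the calculation finds that the reaction energy in electronic energy between the separate, relaxed molecules of the two sides at ωB97M-V/def2-TZVP//B3LYP-D3(BJ)/def2-SVP in the gas phase for the acetoxy member, -25.0 kcal/mol, is higher than that for the fluoro member, -27.4 kcal/mol. A second pair of barriers stands beside the first: the barrier in electronic energy above the reactant at its lowest located minimum at B3LYP-D3(BJ)/def2-SVP in the gas phase for the acetoxy member, 23.7 kcal/mol, is lower than that for the fluoro member, 25.7 kcal/mol.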